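Exam question: what is the barrier of the step `c1c(ccc(-c2ccccc2CN(C)C)c1)-c1[c:1](c2c(c(nn2-c2ccc3c(c(no3)N)c2)C(F)(F)F)nn1)[O-:6].[CH2:4](C=C)[Br:2]>>C(=C)[CH2:4][O:6][c:1]1c2c(nnc1-c1ccc(-c3c(cccc3)CN(C)C)cc1)c(C(F)(F)F)nn2-c1cc2c(cc1)onc2N.[Br-:2]`, given that one saddle point can be quoted as several different numbers?

In the reactants, O6 carries the negative charge and sits on C1, a carbon of the six-membered ring with two adjacent nitrogens. One ring neighbour of C1 bears an aryl group, and the other is a ring-fusion carbon. C4 is a methylene carbon bearing Br2 and a vinyl group. Between the two sides of the drawing, O6-C4 forms and C4-Br2 breaks, and the product side shows a free bromide. What happens here is a halide displacement at carbon by an aryloxide.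

Three questions are open. How high is the barrier in bare electronic energy? What becomes of that number in free energy? And what does a second reference for the count give?

For the answer, gas-phase electronic energy is meant, counted from the separate molecules, unless noted. OrbMol v2 (a neural network potential) yielded energies and geometries.

On that convention the step has a barrier of 2.2 kcal/mol, in electronic energy, above the separated molecules. The barrier is that of one initial conformer.

Now the kind of energy. In the treatment after Grimme, each vibration's entropy lies between that of a harmonic oscillator and that of a free rotor, with a softer vibration standing closer to the rotor, while zero-point energy and enthalpy stay harmonic. Free energy (Grimme's treatment of low modes, at 298 K and 1 atm) instead of electronic energy lifts the barrier counted from the isolated molecules by 14.9 kcal/mol. The step then has a barrier of 17.1 kcal/mol, in free energy, above the isolated molecules.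

Now the reference of the count. From where is the barrier counted, and what does the other choice give? The second choice gives the step a barrier of 15.1 kcal/mol, in electronic energy, above the complex of the two partners. From the two partners' complex the electronic barrier is 12.9 kcal/mol higher than from the separate molecules. With the same reference, the free-energy number for the step is a barrier of 15.6 kcal/mol, in free energy, above the complex of both partners. The potential aims to copy ωB97M-V with def2-TZVPD.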